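Look at the two structures with me, and begin where the forecaster began. The forecaster thought at once of a hydrogen that moves within one molecule. The reactant is `[CH3:2][N:7]1CC[C:6]1=[O:3]`, a four-membered ring that holds a nitrogen and a carbonyl carbon side by side. The nitrogen, N7, carries a methyl group, and the carbon of that methyl group is C2. The product is `[CH2-:2][N+:7]1=[C:6]([OH:3])CC1`. What must happen to get from one to the other? C2-H2 breaks and O3-H2 forms. Drawn with its labels, the step is `C1C[N:7]([CH3:2])[C:6]1=[O:3]>>C1C[N+:7]([CH2-:2])=[C:6]1[OH:3]`.

What did the forecaster make of the product? The forecaster reasoned that a negative carbon next to a positive nitrogen would be very costly with nothing on C2 to help it. It reasoned that the nitrogen could take no further bond, so that no uncharged way of drawing the product would be open. The forecaster therefore expected a product lying very high above the reactant. The forecaster judged the methyl group a poor giver of a proton, and it thought that the oxygen would be a reasonable taker. It also expected the hydrogen to travel along a bent course, which should add to the cost. From all this the forecaster inferred that the saddle point would look like the product. The hydrogen should by then have left the carbon by a good stretch, and its bond to oxygen was expected to be close to complete. The barrier was expected to stand somewhat above the energy of the product.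

Now to the calculation, and you may start with the geometry. Where does the hydrogen sit to begin with? The optimised reactant has C2-H2 measuring 1.10 Å at the reactant end of the path. At the top of the path the same bond appears as C2-H2 measuring 2.06 Å at the transition state. The forecast of 1.45 Å for C2-H2 was 0.61 Å too short. And the new bond to oxygen? The saddle point shows O3-H2 measuring 1.04 Å, and for the finished bond the calculation has O3-H2 measuring 0.97 Å at the product end of the path. On this second distance, the blind forecast of 1.20 Å for O3-H2 at the transition state was 0.16 Å too long.

Lengths are one way of asking how far a bond has come; bond orders are another. You need one convention here: the bond orders are of Wiberg's kind, in the IAO basis and the charges are IAO charges, at B3LYP-D3(BJ)/def2-SVP. With that settled, the saddle point has C2-H2 with a bond order of 0.19 at the transition state and O3-H2 with a bond order of 0.68. Counted as progress, C2-H2 stands at 81% of its change in bond order, and O3-H2 stands at 79% of its change in bond order. Does one of them move while the other waits? Along the path C2-H2 and O3-H2 change together, and the path has a single stage. The two neighbouring bonds can be read in the same way: there is C2-N7 with a bond order of 1.09 at the transition state and C6-O3 with a bond order of 1.22. What of the charges on the carbon that gives up its hydrogen? The computed values are C2 with a charge of -0.29 e at the reactant end of the path and C2 with a charge of -0.58 e at the transition state. Where on the path, then, does the saddle point lie? The blind forecast that the transition state would be late holds: the saddle point is late.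

That leaves the energies, and you need to know how they are counted: barriers are counted from the minimum at the reactant end of the path; unless something else is named they are given in electronic energy, in the gas phase, at ωB97M-V/def2-TZVP//B3LYP-D3(BJ)/def2-SVP. How high does the product stand? Between the ends of the path the calculation finds a reaction energy of 64.8 kcal/mol in electronic energy between the minima at the two ends of the path at ωB97M-V/def2-TZVP//B3LYP-D3(BJ)/def2-SVP in the gas phase. Two other functionals were tried on the same geometries. One yields a barrier of 67.4 kcal/mol in electronic energy above the minimum at the reactant end of the path at B3LYP-D3(BJ)/def2-SVP in the gas phase. The other yields a barrier of 66.6 kcal/mol in electronic energy above the minimum at the reactant end of the path at M06-2X/def2-TZVP//B3LYP-D3(BJ)/def2-SVP in the gas phase. The third climb comes out as a barrier of 67.3 kcal/mol in electronic energy above the minimum at the reactant end of the path at ωB97M-V/def2-TZVP//B3LYP-D3(BJ)/def2-SVP in the gas phase. For this height, the blind forecast of 72.0 kcal/mol for the barrier in electronic energy above the minimum at the reactant end of the path at ωB97M-V/def2-TZVP//B3LYP-D3(BJ)/def2-SVP in the gas phase was 4.7 kcal/mol too high.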